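`[CH2:7]=[O+:2][O-:9].O=C1CCC[CH:3]=[C:8]1Cl>>O=C1CCC[C@H:3]2[O:9][O:2][CH2:7][C@@:8]12Cl`

`[CH2:7]=[O+:2][O-:9].C[C:8]1=[CH:3]CCCC1=O>>C[C@@:8]12C(=O)CCC[C@@H:3]1[O:9][O:2][CH2:7]2`

One class holds both reactions shown: taken from left to right as drawn, either one is a 1,3-dipolar cycloaddition of a carbonyl oxide to an alkene.

A single group separates the two structures: the chloro member carries a chlorine atom on C8, and the methyl member carries a methyl group on C8. On the left-hand side of each reaction stand two molecules. One is the carbonyl oxide, in which C7 is doubly bonded to O2 and O2 is singly bonded to O9, with a formal positive charge on O2 and a formal negative charge on O9. The other is a cyclic ketone with a six-membered ring. In this ketone C3 and C8 share a double bond, and C8 is bonded to the carbonyl carbon. The right-hand side holds one uncharged molecule, in which a new five-membered ring with two adjacent oxygen atoms is fused to the six-membered ring. In both reactions two bonds form, C7-C8 and O9-C3. C7-O2 drops to a single bond, and C8-C3 drops to a single bond. The changed group sits directly on an atom whose bonds change, on both sides: on the left on the alkene carbon C8, and on the right on C8 as a ring-fusion atom, which is bonded to C7, C3, the carbonyl carbon and that group.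

Which member has the lower, that is the more negative, reaction energy is said only for differences above 1.0 kcal/mol; only the kind of energy changes; level and medium stay B3LYP-D3(BJ)/def2-SVP and the gas phase; neither kind of energy has structures of its own: structures and harmonic frequencies are those of B3LYP-D3(BJ)/def2-SVP; right-hand side less left-hand side, taken between the separate, relaxed molecules of the two sides: that is either member's reaction energy; free energy is meant at 298.15 K, with each molecule as an ideal gas at 1 atm; two molecules end as one in both reactions: translation and rotation are given up for vibration, a loss of entropy that the free energy counts and the electronic energy does not.

The reaction energies in electronic energy are -64.7 kcal/mol (the chloro member) and -61.8 kcal/mol (the methyl member): a difference of 2.9 kcal/mol, and the chloro member lies lower.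

In free energy, -46.8 kcal/mol is computed as the reaction energy of the chloro member, -43.9 kcal/mol as that of the methyl member; the two differ by 2.9 kcal/mol, with the chloro member the lower.

On paper, the methyl member's reaction forwards and the chloro member's backwards add up to an exchange, whose energy is the methyl member's reaction energy less the chloro member's.

The step from electronic energy to free energy changes the reaction energy of the chloro member by +17.9 kcal/mol and that of the methyl member by +17.9 kcal/mol; the difference is +2.9 kcal/mol both times: unchanged to the tenth.

The count for this class covers 196 pairs built from 175 reactions: the median shift of a reaction energy is 17.9 kcal/mol in size, the median change of a difference 0.4 kcal/mol; eight in ten differences change by 0.8 kcal/mol or less; a lower member is named in electronic energy in 136 pairs; in free energy that member stays lower in 121, gives way in none, and the call is too close in 15; this pair is one of the pairs counted for the class.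

Given a further pair from this class, carry the difference in electronic energy over unchanged; eight times out of ten the difference in free energy lies within 0.8 kcal/mol of that; of the 136 ranked pairs the ranking survives in 121; one reaction energy alone shifts by 17.9 kcal/mol in the median, at least double the 0.4 kcal/mol of a difference; the counts compare one setting with the other and give no verdict on the harmonic treatment.

In this pair the difference is the same to the tenth at both settings, within the rule's 0.8 kcal/mol; in electronic energy as in free energy, the lower reaction energy belongs to the chloro member.

How often such an estimate holds was counted on some computed cases of the class; for further cases it may hold less often.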